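Two bonds have to be made in `CC[N+:2](=[CH2:7])[O-:5].C[C:4](C)=[CH:3]OC(F)(F)F>>CC[N:2]1[CH2:7][C@H:3](OC(F)(F)F)[C:4](C)(C)[O:5]1`: C7-C3 and O5-C4. In the same step, C7-N2 drops to a single bond and C3-C4 drops to a single bond.

Which atoms meet which? C7 is the methylene end of the nitrone, and O5 is its oxygen, with a formal negative charge beside the formal positive charge on N2, which also carries the ethyl group. On the alkene, C3 bears the trifluoromethoxy group and a hydrogen, while C4 bears two methyl groups. The new bonds therefore join the methylene carbon to C3 and the oxygen to C4, and the product as drawn contains a ring of five atoms, with N2 and O5 bonded to each other and no charges left.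

As drawn, from left to right, this step is a 1,3-dipolar cycloaddition of a nitrone to an alkene.

What structure does the path pass through? The saddle point and the minima on both sides were optimised at B3LYP-D3(BJ)/def2-SVP in the gas phase. At the saddle point the reacting atoms form a ring of five atoms, and the transition state is endo.

Three questions are open. How high is this saddle point at the level of its own geometry? What do other levels give on those geometries? By how much does each differ from the geometry's own level?

The setting, unless another is named: electronic energy, B3LYP-D3(BJ)/def2-SVP, the gas phase, with a barrier measured from the separated molecules. For the first question, the calculation gives a barrier that comes to 7.9 kcal/mol in electronic energy above the separated molecules at B3LYP-D3(BJ)/def2-SVP in the gas phase.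

Now the single points, of which there are three. Two of these levels share a basis set, and they come in turn. One of them yields a barrier that comes to 11.3 kcal/mol in electronic energy above the separated molecules at M06-2X/6-311+G(d,p)//B3LYP-D3(BJ)/def2-SVP in the gas phase. Its partner on that basis set yields a barrier that comes to 12.8 kcal/mol in electronic energy above the separated molecules at ωB97X-D/6-311+G(d,p)//B3LYP-D3(BJ)/def2-SVP in the gas phase. The remaining level, with a basis set of its own, arrives at a barrier that comes to 13.0 kcal/mol in electronic energy above the separated molecules at ωB97M-V/def2-TZVP//B3LYP-D3(BJ)/def2-SVP in the gas phase.

What does the whole step come to, from one side of the arrow to the other? The geometry's own level has a -31.0 kcal/mol reaction energy in electronic energy between the separate, relaxed molecules of the two sides at B3LYP-D3(BJ)/def2-SVP in the gas phase. The single points, in the same order, have a -35.9 kcal/mol reaction energy in electronic energy between the separate, relaxed molecules of the two sides at M06-2X/6-311+G(d,p)//B3LYP-D3(BJ)/def2-SVP in the gas phase, then a -33.3 kcal/mol reaction energy in electronic energy between the separate, relaxed molecules of the two sides at ωB97X-D/6-311+G(d,p)//B3LYP-D3(BJ)/def2-SVP in the gas phase, and then a -35.1 kcal/mol reaction energy in electronic energy between the separate, relaxed molecules of the two sides at ωB97M-V/def2-TZVP//B3LYP-D3(BJ)/def2-SVP in the gas phase.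

That leaves the third question, taken level by level. In electronic energy in the gas phase, the change from B3LYP-D3(BJ)/def2-SVP to M06-2X/6-311+G(d,p)//B3LYP-D3(BJ)/def2-SVP raises the barrier, counted from the separated molecules, by 3.4 kcal/mol. Next, in electronic energy in the gas phase, the change from B3LYP-D3(BJ)/def2-SVP to ωB97X-D/6-311+G(d,p)//B3LYP-D3(BJ)/def2-SVP raises the barrier, counted from the separated molecules, by 4.9 kcal/mol. Finally, in electronic energy in the gas phase, the change from B3LYP-D3(BJ)/def2-SVP to ωB97M-V/def2-TZVP//B3LYP-D3(BJ)/def2-SVP raises the barrier, counted from the separated molecules, by 5.1 kcal/mol.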